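The first reactant, `CC([CH:9]=O)[C:8](N)=[O:2]`, carries two carbonyl groups on one methyl-bearing carbon: an aldehyde group, whose carbon C9 holds the hydrogen H9, and a primary amide group, whose carbon C8 is doubly bonded to O2 and singly bonded to its own amino group. The second reactant is ammonia, `[NH3:5]`, with nitrogen N5 and the hydrogen H5. The labelled reaction is `CC([CH:9]=O)[C:8](N)=[O:2].[NH3:5]>>CC([C:9](=O)[NH2:5])[CH:8](N)[OH:2]`. In the product, `CC([C:9]([NH2:5])=O)[CH:8](N)[OH:2]`, C9 has become the carbon of a primary amide and C8 a tetrahedral carbon that bears a hydrogen, a hydroxyl group and the amino group.

Setting the two drawings side by side gives the list of changes. C9-N5 forms, C8-H9 forms and O2-H5 forms. C9-H9 breaks and N5-H5 breaks. C8-O2 drops to a single bond. The six atoms N5, C9, H9, C8, O2 and H5 close a ring at the transition state, so a single saddle point has to hold all of these changes.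

From the structures the forecaster reasoned that the aldehyde carbon should accept the nitrogen readily. It reasoned that partial bonding to nitrogen would make C9 tetrahedral enough for H9 to depart as a hydride. The forecaster judged the amide carbon to be a poor hydride acceptor because its own nitrogen donates a lone pair to it. The forecaster thought that proton delivery to O2 would help only slightly, since ammonia is a weak acid. It also expected the hydride transfer over the carbon between C9 and C8 to be geometrically awkward, and it held that ammonia is a weak nucleophile in the gas phase. The barrier was therefore expected to be high. For the hydride itself the forecaster pictured both of its carbon contacts as stretched to almost equal lengths. It expected the breaking bond to have given up more of its order than the forming bond had taken up.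

What does the ring look like at the saddle point? The calculated geometry has 1.68 Å for C8-H9 and 1.51 Å for C9-N5 and 1.02 Å for O2-H5 and 1.46 Å for C9-H9 and 1.68 Å for N5-H5 at the transition state. For the forming hydride contact, the forecast of 1.40 Å for C8-H9 came out 0.28 Å too short. For the breaking one, the forecast of 1.42 Å for C9-H9 came out 0.04 Å too short, which counts as a hit.

How far each bond has come is a matter of bond orders; charges are IAO charges and bond orders are Wiberg bond orders in the IAO basis, at B3LYP-D3(BJ)/def2-SVP on the data set's geometries. On the ammonia side of the ring, C9-N5 has made 76% of its change in bond order at the transition state, and N5-H5 has made 80% of its change in bond order. The proton's new contact gives a third figure: O2-H5 has made 78% of its change in bond order. On the hydride side, C9-H9 has made 50% of its change in bond order, and C8-H9 has made 33% of its change in bond order. Setting the two sides of the ring against each other, C9-N5 is further along than C8-H9 at the transition state, and at the transition state, N5-H5 is further along than C9-H9. On the two hydride bonds themselves: the blind forecast that C9-H9 would be further along than C8-H9 at the transition state has the numbers leaning in its favour: they put C9-H9 ahead, though not by enough on every measure for a firm call. The carbonyl bond of the amide keeps a bond order of 1.19 for C8-O2 at the transition state. Does H9 carry hydride character at this point? The calculation assigns a charge of -0.10 e on H9, between a charge of 0.35 e on C9 and a charge of 0.40 e on C8. As to the place of the saddle point between the two sides, the transition state is late.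

The remaining question is how high this ring stands in energy. On convention: unless something else is named, an energy here is an electronic energy at B3LYP-D3/TZVP in the gas phase, and a barrier is counted from the separate reactants, each as the data set optimised it on its own. The energies are the RGD1 data set's own, at B3LYP-D3/TZVP; the set assigned the saddle point to this reaction with a trained classifier and reports no path followed from it at a DFT level; bond orders and charges are ours, at B3LYP-D3(BJ)/def2-SVP on the data set's geometries. The calculation gives a 53.7 kcal/mol barrier in electronic energy at B3LYP-D3/TZVP in the gas phase (above the separate reactants, each as the data set optimised it on its own). Against that figure, the blind forecast of 46.0 kcal/mol for the barrier in electronic energy at B3LYP-D3/TZVP in the gas phase (above the separate reactants, each as the data set optimised it on its own) came out 7.7 kcal/mol too low. For the two sides the calculation gives a reaction energy of -10.0 kcal/mol in electronic energy at B3LYP-D3/TZVP in the gas phase (between the molecules of the two sides, each as the data set optimised it on its own). For the way back the calculation gives a 63.7 kcal/mol reverse barrier in electronic energy at B3LYP-D3/TZVP in the gas phase (above the product as the data set optimised it on its own).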